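`[N-:8]=[N+:3]=[O:1].CC(C)O[CH:7]=[CH2:6]`

Notes to self: O1-C6 and N8-C7 are the two bonds to make in `[N-:8]=[N+:3]=[O:1].CC(C)O[CH:7]=[CH2:6]>>CC(C)O[C@@H:7]1[N:8]=[N:3][O:1][CH2:6]1`. The step drawn here, read from left to right, is a 1,3-dipolar cycloaddition of nitrous oxide to an alkene. Left side: nitrous oxide, drawn with the negative charge on the terminal N8, the positive charge on the central N3, and O1 doubly bonded to N3. Its partner is isopropyl vinyl ether, where C7 carries the isopropoxy oxygen and C6 is the methylene end of the carbon-carbon double bond. Right side: one neutral molecule, a five-membered ring running O1, N3, N8, C7, C6, with a double bond between the two nitrogens. O1-N3 drops to a single bond, and C6-C7 drops to a single bond; both links remain in the ring. C7 is now a stereocentre bearing the isopropoxy group and one hydrogen, with that oxygen outside the ring. C6 is a ring methylene. The geometries come from B3LYP-D3(BJ)/def2-SVP and stay the same at both levels; a reaction energy is the difference between the separate, relaxed molecules of the two sides; the energies are electronic, in the gas phase. This step's reaction energy is -5.2 kcal/mol at B3LYP-D3(BJ)/def2-SVP and -1.8 kcal/mol at B3LYP-D3(BJ)/def2-TZVP; the shift is +3.4 kcal/mol. In this class, with 152 steps counted, the median shift is +4.0 kcal/mol, with eight of ten between +3.4 kcal/mol and +4.7 kcal/mol; this step is among those counted and lies at the lower end of that span. Given a further step of the class, the class's rule gives that step's reaction energy at B3LYP-D3(BJ)/def2-TZVP as the one at B3LYP-D3(BJ)/def2-SVP plus 4.0 kcal/mol, with a margin of 0.7 kcal/mol (how far that span reaches from its median); the margin tells how well the one level can stand in for the other in this class, not how accurate either is. For this step the rule yields -5.2 kcal/mol plus 4.0 kcal/mol, that is -1.2 kcal/mol; the calculation at B3LYP-D3(BJ)/def2-TZVP has -1.8 kcal/mol, a gap of 0.6 kcal/mol, inside the margin.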